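`CC[S@:4](=O)[O:3][CH2:1][C:6]#[C:2]c1ccc(OC)cc1`

Which atoms make up the ring in which the bonds change? At the saddle point the reacting atoms form a ring of five, C1, O3, S4, C2 and C6, taken from this reaction: `CC[S@:4](=O)[O:3][CH2:1][C:6]#[C:2]c1ccc(OC)cc1>>CC[S@:4](=O)(=[O:3])[C:2](c1ccc(OC)cc1)=[C:6]=[CH2:1]`.

As drawn, from left to right, this step is a [2,3] rearrangement of a propargyl sulfinate to an allenyl sulfone.

What is the reactant? It is one neutral molecule. S4 bears an ethyl group, a doubly bonded oxygen and O3. O3 links S4 to the methylene carbon C1. C1 is joined to C6, and C6 is tied by a triple bond to C2, which carries a para-methoxyphenyl group. Three atoms, O3, C1 and C6, lie between S4 and C2 along this chain.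

Which bonds are made and lost? C2-S4 forms, joining the sulfur to the aryl-bearing end of the alkyne, and C1-O3 breaks, parting the methylene carbon from the oxygen.

Which bonds change their drawn order? C2-C6 goes from a triple bond to a double bond. C6-C1 rises to a double bond, and O3-S4 rises to a double bond.

What is new in the product? It is an allene with C1 as its methylene end and C6 as its middle carbon, and C2 now bears S4 beside the para-methoxyphenyl group. S4 now bears two doubly bonded oxygens, O3 among them, and has become a sulfone sulfur.

In this class one molecule passes through the saddle point; level, geometries and harmonic frequencies: B3LYP-D3(BJ)/def2-SVP; an ideal gas, 298.15 K, 1 atm; barriers count from the reactant at its lowest located minimum.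

A Gibbs free energy of activation adds to the electronic barrier the changes in zero-point energy, thermal enthalpy and, times minus the temperature, entropy.

This step has an electronic barrier of 34.0 kcal/mol; in free energy it stands at 33.8 kcal/mol: a correction of -0.2 kcal/mol.

30 steps of the class are counted: their median correction is +1.6 kcal/mol, and four of five run from 0.0 kcal/mol to +2.3 kcal/mol; this step's correction lies under that range.

For a further step of the class: its electronic barrier plus 1.6 kcal/mol, margin 1.6 kcal/mol: enough in at least four of five counted steps.

Here: 35.6 kcal/mol by the sum, 33.8 kcal/mol by the calculation: 1.8 kcal/mol apart, outside the margin.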